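The question is which bonds change in the step `CO[C:7]1=[C:2](OC(C)(C)C)[CH2:9][S:1](=O)(=O)[CH2:5]1>>CO[C:7]([C:2](OC(C)(C)C)=[CH2:9])=[CH2:5].O=[S:1]=O`, how high its barrier is, and where along the path its transition state lies.

The drawn reactant `CO[C:7]1=[C:2](OC(C)(C)C)[CH2:9][S:1](=O)(=O)[CH2:5]1` is a ring of five atoms: S1, C9, C2, C7 and C5. S1 carries two oxygens and is bound to the two methylene carbons C9 and C5, each of which has two hydrogens and no other substituent. C9 is joined to C2, which bears the tert-butoxy group. C5 is joined to C7, which bears the methoxy group. C2 and C7 are linked to each other by the one carbon-carbon double bond of the ring. The two oxygen substituents therefore sit on the ring's doubly bound carbons, directly next to the methylene carbons, and S1 is flanked by those methylene carbons alone.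

The right side of the scheme shows `[CH2:5]=[C:7](OC)[C:2](=[CH2:9])OC(C)(C)C` and `O=[S:1]=O`. The ring is gone: S1 leaves with both of its oxygens, and the four carbons remain as an open chain running C9, C2, C7, C5. The methoxy group stays on C7 and the tert-butoxy group stays on C2. Two bonds break, C9-S1 and C5-S1. C9-C2 rises to a double bond, C7-C5 rises to a double bond, and C2-C7 drops to a single bond.

The step drawn here, read from left to right, is a cheletropic loss of sulfur dioxide from a 3-sulfolene to a diene.

The forecaster reasoned that the step would run in one stage through a single transition state because no new bond would form. It reasoned that the two bonds to S1 would have to loosen before the gain in conjugation arrived, and that the step would therefore be demanding in electronic energy. The forecaster expected the methoxy and tert-butoxy groups to stabilize the developing diene by conjugation, and it thought that the barrier should sit a little below that of an unsubstituted ring. The forecaster pictured a central transition state with both carbon-sulfur bonds stretched. It expected the two breaking bonds to be close to equivalent. The forecaster guessed that C9-S1 would lengthen slightly ahead of C5-S1 because the tert-butoxy group beside C9 should push that side of the ring harder.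

The path comes next, read from its reactant end onward. Energies are given in electronic energy at B3LYP-D3(BJ)/def2-SVP in the gas phase, unless something else is named, and a barrier is counted from the minimum at the reactant end of the path. By bond order is meant the Wiberg bond order in the IAO basis, by charge the IAO charge. The bonds to look at are those that join S1 to the methylene carbons. 2% into the stretch of the path in which the bonds change, the electronic energy at B3LYP-D3(BJ)/def2-SVP in the gas phase stands at 6.3 kcal/mol above the minimum at the reactant end of the path; C9-S1 is 1.89 Å long (bond order 0.71), C5-S1 is 1.85 Å long (0.71).

How many stages does the path have? The blind forecast that the path would run in one stage holds: the path runs in one stage.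

Where on the path does the transition state stand? The transition state comes at 47% of the stretch of the path in which the bonds change. The blind forecast that the transition state would be central holds: judged by how far the bond changes have come, the transition state is central.

How high is that point? The calculation finds a barrier in electronic energy above the minimum at the reactant end of the path at B3LYP-D3(BJ)/def2-SVP in the gas phase that comes to 17.5 kcal/mol. Beside it stands a barrier in electronic energy above the minimum at the reactant end of the path at ωB97M-V/def2-TZVP//B3LYP-D3(BJ)/def2-SVP in the gas phase that comes to 30.8 kcal/mol. As for the height of the climb, the blind forecast of 31.0 kcal/mol for the barrier in electronic energy above the minimum at the reactant end of the path at B3LYP-D3(BJ)/def2-SVP in the gas phase was 13.5 kcal/mol too high.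

Do C9-S1 and C5-S1 change together or one after the other? C9-S1 reaches half of its change at 43% of the stretch of the path in which the bonds change, and C5-S1 reaches half of its change at 57% of that stretch. At the transition state, C5-S1 is less advanced than C9-S1. The blind forecast that C9-S1 would change before C5-S1 along the path has the numbers leaning in its favor: they put C9-S1 ahead, though not by enough on every measure for a firm call.

The same two bonds are the thing to read once more, now at the top of the profile. 50% into the stretch of the path in which the bonds change, the electronic energy at B3LYP-D3(BJ)/def2-SVP in the gas phase stands at 17.5 kcal/mol above the minimum at the reactant end of the path; C9-S1 is 2.41 Å long (bond order 0.30), C5-S1 is 2.10 Å long (0.48). Here the two breaking bonds are further from equivalent than the forecaster expected. The point at 50% of that stretch is not the path's end: its energy stands 22.9 kcal/mol above the minimum at the product end of the path. The step comes out with a reaction energy of -5.4 kcal/mol in electronic energy between the minima at the two ends of the path at B3LYP-D3(BJ)/def2-SVP in the gas phase. Oxidised sulfur needs a larger basis than def2-SVP. On the same geometries the more reliable ωB97M-V/def2-TZVP gives this step a reaction energy of +7.9 kcal/mol. In electronic energy the step is therefore uphill, not downhill.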